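`Fc1ccccc1[C:4]#[N+:2][O-:8].COC[C:3]#[CH:9]>>COC[c:3]1[c:4](-c2ccccc2F)[n:2][o:8][cH:9]1`

`Fc1ccccc1[C:4]#[N+:2][O-:8].FC(F)(F)[C:3]#[CH:9]>>Fc1ccccc1-[c:4]1[n:2][o:8][cH:9][c:3]1C(F)(F)F`

The two reactions drawn here belong to one class: read from left to right, each is a 1,3-dipolar cycloaddition of a nitrile oxide to an alkyne.

Both reactions start from one and the same nitrile oxide, `[O-:8][N+:2]#[C:4]c1ccccc1F`. Its carbon C4 carries a phenyl ring with a fluorine atom on the ring carbon next to the point of attachment. C4 is triple-bonded to N2, which bears a formal positive charge, and N2 is joined to O8, which bears a formal negative charge. The partner in each case is a terminal alkyne: C9 carries a hydrogen atom, and C3 carries the group that differs. In the methoxymethyl member the partner is `C#CCOC`, and in the trifluoromethyl member it is `C#CC(F)(F)F`.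

Two new bonds form in each reaction, C4-C3 and O8-C9, and as drawn no bond breaks. C4-N2 and C3-C9, triple bonds in the reactants, become bonds of the new ring.

The one change between the members lies on C3, an atom that receives a new bond, so the group stands directly on a reacting atom. In the methoxymethyl member it is a methylene carbon joined to a methoxy oxygen. In the trifluoromethyl member it is a carbon bearing three fluorine atoms.

The methoxymethyl member gives `COC[c:3]1[cH:9][o:8][n:2][c:4]1-c1ccccc1F`, and the trifluoromethyl member gives `Fc1ccccc1-[c:4]1[n:2][o:8][cH:9][c:3]1C(F)(F)F`. Each product is an isoxazole, a ring of five atoms running O8, N2, C4, C3, C9.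

All barriers here are electronic energies in the gas phase; a gap is called only where it is larger than 1.0 kcal/mol; both levels use one set of geometries, optimised at B3LYP-D3(BJ)/def2-SVP; for either member a barrier is the height above the separated molecules.

For the methoxymethyl member the barrier at M06-2X/def2-TZVP is 17.0 kcal/mol, for the trifluoromethyl member it is 14.1 kcal/mol; the trifluoromethyl member's is the lower by 2.9 kcal/mol.

At ωB97M-V/def2-TZVP one finds a barrier of 13.4 kcal/mol for the methoxymethyl member and of 10.5 kcal/mol for the trifluoromethyl member; the trifluoromethyl member's is the lower by 2.9 kcal/mol.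

Between M06-2X/def2-TZVP and ωB97M-V/def2-TZVP the two barriers move by -3.6 kcal/mol (the methoxymethyl member) and -3.6 kcal/mol (the trifluoromethyl member); the gap, the trifluoromethyl member's barrier less the methoxymethyl member's, stays at -2.9 kcal/mol: unchanged to the tenth.

For the 245 pairs counted in this class, which 172 reactions make up, the same change of level moves a barrier by 3.1 kcal/mol in the median and a pair's gap by 0.2 kcal/mol, sizes without sign; eight of ten gaps move by 0.5 kcal/mol or less; where the gap is called at M06-2X/def2-TZVP, in 122 pairs, the order holds at ωB97M-V/def2-TZVP in 112, turns in none and is too close to call in 10; this pair is one of those counted.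

As for a further pair of this class, the gap at M06-2X/def2-TZVP carries over to ωB97M-V/def2-TZVP as it is, within 0.5 kcal/mol in eight cases of ten; the barriers themselves move at least twice as far: 3.1 kcal/mol in the median against 0.2 kcal/mol; none of these numbers says how accurate either level is.

For this pair the gap's move is 0.0 kcal/mol: within the 0.5 kcal/mol that covers eight cases of ten; the pair's order holds: the trifluoromethyl member has the lower barrier at M06-2X/def2-TZVP and at ωB97M-V/def2-TZVP.

How often such an estimate holds was counted on some computed cases of the class; for further cases it may hold less often.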